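`[CH:8]#[N+:1][O-:4].C[C:6](C)=[CH:9]c1ccccc1>>C[C:6]1(C)[CH:8]=[N:1][O:4][C@H:9]1c1ccccc1`

`[CH:8]#[N+:1][O-:4].C[C:6](C)=[CH:9]C=O>>C[C:6]1(C)[CH:8]=[N:1][O:4][C@H:9]1C=O`

Each of the two reactions drawn here, read from left to right, is a 1,3-dipolar cycloaddition of a nitrile oxide to an alkene.

The single change between the two structures is the group on C9: a phenyl ring in the phenyl member, a formyl group in the formyl member. Both members share the same nitrile oxide: C8 carries one hydrogen and a triple bond to N1, and N1 is bonded to O4, with a formal positive charge on N1 and a formal negative charge on O4. In each alkene a double bond joins C6, which bears two methyl groups, to C9, which bears one hydrogen and the varied group. Two new bonds form in both members, C8-C6 and O4-C9, and no bond breaks. C6-C9 drops to a single bond, and C8-N1, drawn as a triple bond in the nitrile oxide, is drawn as a double bond in the product. The varied group stands directly on C9, an atom that takes up a new bond to O4, and the group itself is drawn unchanged in each product. The products are isoxazolines, each with a five-membered ring of O4, N1, C8, C6 and C9 and without formal charges; C9 is a stereocentre as drawn.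

For either member a barrier is the height above the separated molecules; no structure is optimised anew in the solvent model: the geometries are the gas-phase ones; a gap is called only where it is larger than 1.0 kcal/mol; all barriers here are electronic energies from one level, B3LYP-D3(BJ)/def2-SVP. In the gas phase the calculation gives 12.9 kcal/mol for the phenyl member and 11.5 kcal/mol for the formyl member, a gap of 1.4 kcal/mol with the formyl member as the lower. For the phenyl member the barrier in a conductor-like polarizable continuum model of toluene is 13.4 kcal/mol, for the formyl member it is 12.2 kcal/mol, a gap of 1.2 kcal/mol with the formyl member as the lower. Between the gas phase and the conductor-like model of toluene the two barriers move by +0.5 kcal/mol (the phenyl member) and +0.7 kcal/mol (the formyl member); taken as the formyl member's barrier less the phenyl member's, the gap is -1.4 kcal/mol in the gas phase and -1.2 kcal/mol in the conductor-like model of toluene, a move of 0.2 kcal/mol. With 781 pairs of 884 reactions of this class counted, a single barrier moves by a median of 0.9 kcal/mol, the gap of a pair by a median of 0.2 kcal/mol, signs left aside; eight of ten gaps stay within 0.4 kcal/mol; 445 of the pairs have a gap that is called in the gas phase: in the conductor-like model of toluene the order is kept in 420 of these, turned round in none and too close to call in 25; the count takes in this pair too. With a further pair of the class in view, the estimate of the gap in the conductor-like model of toluene is the gap in the gas phase, to within 0.4 kcal/mol in eight cases of ten; the barriers themselves move at least twice as far: 0.9 kcal/mol in the median against 0.2 kcal/mol; how true the continuum model is lies outside these numbers. The gap of this pair moves by 0.2 kcal/mol, which lies within the 0.4 kcal/mol that covers eight cases of ten; the pair's order holds: the formyl member has the lower barrier in the gas phase and in the conductor-like model of toluene.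

How often such an estimate holds was counted on some computed cases of the class; for further cases it may hold less often.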